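Two drawings to read, and I take them in order. The first reaction, as drawn: `NC[CH:4](C[CH:14]=[O:5])[OH:12]>>NC[C:4](C[CH2:14][OH:5])=[O:12]`. The second reaction, as drawn: `C[C:2](C)=[N:13][C@@H:7](C)[N:11](C)N>>C[C:2](C)(/[N:13]=[CH:7]/C)[N:11](C)N`.

I start with the first reaction. One molecule goes in. I read its chain from the nitrogen end. A primary amino group sits on a methylene. That methylene is bonded to C4. C4 bears one hydrogen, H4, and one hydroxyl group, made of O12 and H12. From C4 another methylene runs on to C14. C14 is an aldehyde carbon, doubly bonded to O5. So the molecule carries three functions along one open chain: an amine, a secondary alcohol and an aldehyde. I commit to that reading and go to the product. The chain is the same, with the same amino group and the same two methylenes. C4 now bears a ketone oxygen and no hydrogen. C14 now bears two hydrogens and a hydroxyl group, a primary alcohol. The alcohol and the carbonyl group have traded places.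

Which bonds must change? C14-H4 forms. O5-H12 forms. C4-H4 breaks. O12-H12 breaks. Two bonds form and two break, and all four are bonds to hydrogen. No bond between heavy atoms forms or breaks. C4-O12 rises to a double bond. C14-O5 drops to a single bond. H4 goes from carbon to carbon, and H12 goes from oxygen to oxygen. The reacting atoms form a ring of six atoms: C4, H4, C14, O5, H12 and O12. I walk that ring once, and every link in it is a bond on my list of changes. What is there at the end that was not there at the start? A ketone and a primary alcohol. The aldehyde is gone. Now I count bonds to hydrogen on each side of the arrow: six to carbon, two to nitrogen, one to oxygen, nine in all.

The level is ωB97M-V/def2-TZVP on geometries from B3LYP-D3(BJ)/def2-SVP in the gas phase throughout; each barrier is counted from the minimum at the reactant end of the path. Zero-point and thermal terms come from a frequency calculation at B3LYP-D3(BJ)/def2-SVP, at 298.15 K. For the first reaction, in kcal/mol: 56.2 in electronic energy, 51.5 with zero-point energy, 50.9 as an enthalpy, 52.2 as a free energy (harmonic, 1 atm), 52.1 as a free energy (low modes after Grimme, 1 M).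

Next comes the second reaction. Again one molecule goes in. C2 bears two methyl groups and a double bond to N13, an imine. N13 is bonded on to C7. C7 bears a hydrogen, a methyl group and N11, and the drawing marks it as a stereocentre. N11 bears a methyl group and a terminal amino group. That makes a hydrazine unit, two nitrogens bonded to each other. Three nitrogens stand in the molecule and no oxygen. In the product the hydrazine unit stands on C2. C2 now has four single bonds, to two methyl groups, to N13 and to N11. C7 still bears its hydrogen and its methyl group, and now it has a double bond to N13.

N11-C2 forms. C7-N11 breaks. One bond forms and one breaks, and neither is a bond to hydrogen. C2-N13 drops to a single bond. C7-N13 rises to a double bond. N13 stays bonded to both carbons on both sides of the arrow. N11 crosses from C7 to C2, and the imine double bond moves to the other side of N13. The reacting atoms form a ring of four atoms: C2, N13, C7 and N11. I walk that ring too, and again every link is a bond on my list. The stereocentre at C7 is gone in the product. Counting bonds to hydrogen on each side gives thirteen to carbon and two to nitrogen, fifteen in all.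

From electronic energy to free energy, the second reaction's barrier in kcal/mol reads 53.5 (electronic energy), 51.9 (zero-point energy added), 51.4 (enthalpy), 53.1 (free energy, harmonic, 1 atm), 52.7 (free energy, low modes after Grimme, 1 M).

Each drawing shows a single molecule rearranging. A move of the standard state from 1 atm to 1 M changes neither free-energy barrier: one species goes in and one saddle point comes out in each reaction. The low modes' treatment after Grimme moves the first reaction's barrier by about 0.0 and the second's by about -0.5 kcal/mol in the last step, apart from the standard state.

Back to the drawings, side by side. Both reactions are rearrangements: the atoms left of each arrow are the atoms right of it. No molecule in either drawing has a ring. Each reaction turns one double bond into a single bond and one single bond into a double bond. Each starts with a double bond from carbon to a heteroatom and ends with one. Each carries a terminal amino group that stays untouched. The drawings differ too. The first reaction has seven heavy atoms, the second nine. The first bears two oxygens and one nitrogen, the second three nitrogens. The first moves two hydrogens between heavy atoms, the second moves one nitrogen with its two substituents from carbon to carbon. The reacting ring has six atoms in the first reaction and four in the second.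

Read side by side, in the first reaction a hydrogen is among the atoms whose bonds form or break, in the second reaction none is; both start from one molecule and end as one; the two are paired because their electronic barriers lie within 5.0 kcal/mol, their heavy atoms within three, they share no molecule and are not of one class. The first reaction's barrier is the higher by 2.7 kcal/mol in electronic energy; in free energy (low modes after Grimme, 1 M) no more than 1.0 kcal/mol lies between the two. Step by step, the first reaction's barrier less the second's changes by -3.1 with zero-point energy, by -0.1 on the way to enthalpy, by -0.4 on the way to free energy and by +0.3 kcal/mol in the last step: together -3.3 kcal/mol, from +2.7 kcal/mol in electronic energy to -0.6 kcal/mol in free energy (low modes after Grimme, 1 M); a plus raises the first reaction's barrier against the second's. No other step moves the gap as far as zero-point energy does; that step leads in 74 of every 100 pairs of this kind (a hydrogen at the changing bonds in one reaction alone; both from one molecule to one) drawn as this one is, computed alike, in which one step leads at all. Adding zero-point energy moves the first reaction's barrier by -4.7 and the second reaction's by -1.6 kcal/mol: the first reaction's step is the lower by 3.1 kcal/mol.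

C4-H4 sits on the carbon that bears the hydroxyl group, next to the methylene with the amino group. Above 2,500 cm-1 the first reaction has nine modes in the reactant and seven at the saddle point, the second fifteen and fifteen; in both the first count equals the number of bonds to hydrogen atoms; C4-H4 and O12-H12, the two bonds to hydrogen that break in the first reaction, stand beside two such modes that are missing at its saddle point; the second reaction has no bond to hydrogen that breaks and keeps every such mode. Setting the bonds to hydrogen against everything else, of the two zero-point steps the modes above 2,500 cm-1 give -9.1 in the first reaction and +0.1 kcal/mol in the second, 9.2 kcal/mol apart, the lower in the first reaction; all other modes together give +4.4 in the first and -1.7 kcal/mol in the second. For my own pair, the zero-point step is the lower where a hydrogen is among the atoms whose bonds form or break, as in 79 of 100 pairs of this kind; here every pair of the kind is counted, whichever step leads, and only the two zero-point steps are compared. The modes above 2,500 cm-1 are the stretches of the bonds to hydrogen; in the first reaction the two bonds to hydrogen that break have no such stretch at the saddle point, and these stretches' zero-point energy comes off the barrier; all other modes together take back 6.1 kcal/mol of the 9.2 kcal/mol that the modes above 2,500 cm-1 put between the two zero-point steps.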